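In `COC[S@@:8](=O)[O:1][CH2:6][C:5](C)=[CH2:7]>>COC[S:8](=O)([CH2:7][C:5](C)=[CH2:6])=[O:1]`, the new bond C7-S8 has to be made and C6-O1 has to be broken. In the reactant, O1 joins S8 to the allyl unit through C6, and C7 is the methylene end of the double bond to C5; S8 also carries another oxygen and the methoxymethyl group. In the product, C7 is bonded to S8, and C6 is the methylene end of the double bond. C5-C6 rises to a double bond, C7-C5 drops to a single bond, and O1-S8 rises to a double bond. The step drawn here, read from left to right, is a [2,3] rearrangement of an allyl sulfinate to an allyl sulfone.

At the saddle point the reacting atoms S8, O1, C6, C5 and C7 form a ring of five atoms. That saddle point and the minima on both sides were optimised at B3LYP-D3(BJ)/def2-SVP; each other level in this discussion is a single point on those structures. Two questions are open. What does each change of level do to the barrier of this one saddle point? And how high does the barrier stand at each level, with what reaction energy beside it?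

What follows is electronic energy at B3LYP-D3(BJ)/def2-SVP in the gas phase, with each barrier counted from the reactant at its lowest located minimum, wherever nothing else is named. Begin with B3LYP/def2-SVP, which differs from the geometry's own level by the dispersion term: at B3LYP-D3(BJ)/def2-SVP, in electronic energy, the D3(BJ) dispersion term lowers the barrier, counted from the reactant at its lowest located minimum, by 1.7 kcal/mol. Next stand two levels that share a functional and differ in basis set. For the first of them, going from B3LYP-D3(BJ)/def2-SVP to M06-2X/6-311+G(d,p)//B3LYP-D3(BJ)/def2-SVP, in electronic energy in the gas phase, raises the barrier, counted from the reactant at its lowest located minimum, by 6.5 kcal/mol. For the second, going from B3LYP-D3(BJ)/def2-SVP to M06-2X/def2-TZVP//B3LYP-D3(BJ)/def2-SVP, in electronic energy in the gas phase, raises the barrier, counted from the reactant at its lowest located minimum, by 2.9 kcal/mol. The last two levels are paired in the same way. For the first of these, going from B3LYP-D3(BJ)/def2-SVP to PBE0-D3(BJ)/def2-SVP//B3LYP-D3(BJ)/def2-SVP, in electronic energy in the gas phase, raises the barrier, counted from the reactant at its lowest located minimum, by 1.8 kcal/mol. For the second, going from B3LYP-D3(BJ)/def2-SVP to PBE0-D3(BJ)/def2-TZVP//B3LYP-D3(BJ)/def2-SVP, in electronic energy in the gas phase, lowers the barrier, counted from the reactant at its lowest located minimum, by 4.6 kcal/mol.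

As for the barriers themselves, in the same order of levels, one set of structures, the saddle point and the minima on both sides as optimised at B3LYP-D3(BJ)/def2-SVP, gives a barrier in electronic energy above the reactant at its lowest located minimum in the gas phase of 34.9 kcal/mol at B3LYP-D3(BJ)/def2-SVP, 36.6 kcal/mol at B3LYP/def2-SVP, 41.4 kcal/mol at M06-2X/6-311+G(d,p), 37.8 kcal/mol at M06-2X/def2-TZVP, 36.7 kcal/mol at PBE0-D3(BJ)/def2-SVP and 30.3 kcal/mol at PBE0-D3(BJ)/def2-TZVP.

Now the reaction energies, again in that order. The geometry's own level assigns the step a reaction energy of 1.9 kcal/mol at B3LYP-D3(BJ)/def2-SVP in the gas phase, in electronic energy, between the reactant and the product, each at its lowest located minimum. Beside it stands a reaction energy of 4.7 kcal/mol at B3LYP/def2-SVP//B3LYP-D3(BJ)/def2-SVP in the gas phase, in electronic energy, between the reactant and the product, each at its lowest located minimum. The next pair opens with a reaction energy of -0.2 kcal/mol at M06-2X/6-311+G(d,p)//B3LYP-D3(BJ)/def2-SVP in the gas phase, in electronic energy, between the reactant and the product, each at its lowest located minimum. Its partner in the other basis set has a reaction energy of -9.9 kcal/mol at M06-2X/def2-TZVP//B3LYP-D3(BJ)/def2-SVP in the gas phase, in electronic energy, between the reactant and the product, each at its lowest located minimum. The last pair opens with a reaction energy of -2.1 kcal/mol at PBE0-D3(BJ)/def2-SVP//B3LYP-D3(BJ)/def2-SVP in the gas phase, in electronic energy, between the reactant and the product, each at its lowest located minimum. Its partner closes the series with a reaction energy of -14.9 kcal/mol at PBE0-D3(BJ)/def2-TZVP//B3LYP-D3(BJ)/def2-SVP in the gas phase, in electronic energy, between the reactant and the product, each at its lowest located minimum.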